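The forecaster thought of a nitrogen shift as soon as it saw the two structures. I take the structures myself before I retell that. The reactant is `C[NH:9][CH2:7][C:4]1(C)C[CH:1]1N`. It has a three-membered ring. C4 and C1 are ring atoms and are bonded to each other. C4 carries a methyl group and the methylene C7. C7 is bonded to N9, the nitrogen of the methylamino group. C1 carries a primary amino group. The product is `C[NH:9][CH:1](N)C[C:4](C)=[CH2:7]`. The ring is gone. N9 now sits on C1, next to the amino group.

I list the changes. C1-N9 forms. C4-C1 breaks. C7-N9 breaks. C4-C7 rises to a double bond. The reacting atoms C1, C4, C7 and N9 make a ring of four atoms at the saddle point.

Now the forecast. The forecaster reasoned that a four-centre shift of nitrogen should be costly, because the overlap would be poor. It reasoned that a bond to nitrogen would have to be largely given up before the new one could pay for it. Two things were expected to ease the cost. The forecaster argued that opening the small ring would release energy as C4-C1 stretches, so that this bond should lengthen readily. The forecaster pictured positive character gathering on C1, and it thought that the amino lone pair would steady it. The methyl group on C4 was thought to help the developing alkene. The forecaster concluded that the barrier should be high without being extreme. The forecaster judged that the product should be the more stable side, so it expected a central transition state. It expected C4-C1 to be stretched beyond a single bond, and it expected C1-N9 to be longer than a finished bond.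

I turn to the saddle point and look at the geometry. The calculation gives C1-N9 at 2.13 Å and C4-C1 at 2.47 Å and C7-N9 at 1.54 Å at the transition state. For the bond orders I need a convention: charges are IAO charges and bond orders are Wiberg bond orders in the IAO basis, at B3LYP-D3(BJ)/def2-SVP on the data set's geometries. On how far each bond has come: C4-C1 has made 84% of its change in bond order at the transition state, and C1-N9 has made 36% of its change in bond order. For the third bond, C7-N9 has made 14% of its change in bond order. The guess that the old bond to nitrogen would be largely given up first does not hold: C7-N9 lags behind C1-N9. As a mean, the three forming and breaking bonds have made 45% of their change in bond order on average. The calculation also gives a synchronicity of 0.56 at the transition state.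

Next the charges on the two atoms that part. The calculation gives a charge of 0.10 e on C1 at the transition state and a charge of -0.33 e on C4.

Now I need energies, with one convention: unless something else is named, an energy here is an electronic energy at B3LYP-D3/TZVP in the gas phase, and a barrier is counted from the reactant as the data set optimised it on its own. The saddle point and the energies, at B3LYP-D3/TZVP, come from the RGD1 data set, which assigned the saddle point to this reaction with a trained classifier and reports no path followed from it at a DFT level; ours, on the data set's geometries, are the bond orders and charges, at B3LYP-D3(BJ)/def2-SVP. For the climb the calculation gives a barrier in electronic energy at B3LYP-D3/TZVP in the gas phase (above the reactant as the data set optimised it on its own) that comes to 57.2 kcal/mol. For the balance of the two sides it gives a reaction energy in electronic energy at B3LYP-D3/TZVP in the gas phase (between the molecules of the two sides, each as the data set optimised it on its own) that comes to -14.1 kcal/mol. For the way back it gives a reverse barrier of 71.4 kcal/mol in electronic energy at B3LYP-D3/TZVP in the gas phase (above the product as the data set optimised it on its own).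

I go through the verdicts one at a time. On the barrier: the blind forecast of 45.0 kcal/mol for the barrier in electronic energy at B3LYP-D3/TZVP in the gas phase (above the reactant as the data set optimised it on its own) came out 12.2 kcal/mol too low. On the place of the transition state: the blind forecast that the transition state would be central holds: the transition state is central. On the new bond to nitrogen: the blind forecast of 2.15 Å for C1-N9 at the transition state came out 0.02 Å too long, which counts as a hit. On the ring bond: the forecast of 2.05 Å for C4-C1 came out 0.42 Å too short.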